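`C=C[C:2](C(=O)OC)=[N+:9]=[N-:3].C[C:4]#[C:7]CO>>C=C[C@:2]1(C(=O)OC)[N:9]=[N:3][C:4](C)=[C:7]1CO`

`C=C[C:2](C(=O)OC)=[N+:9]=[N-:3].CO[C:7]#[C:4]C>>C=C[C@@:2]1(C(=O)OC)[N:9]=[N:3][C:4](C)=[C:7]1OC`

As drawn, from left to right, either reaction is a 1,3-dipolar cycloaddition of a diazo compound to an alkyne.

One change only: the group on C7 of the alkyne is hydroxymethyl in the hydroxymethyl member and methoxy in the methoxy member. Hydroxymethyl joins C7 through carbon, methoxy through oxygen. Everything else is shared. The diazo compound is the same molecule in both: C2 is the diazo carbon, carrying a vinyl group and a methyl ester, and it is double-bonded to N9, which is double-bonded to the terminal N3. N9 has the formal plus charge, N3 the formal minus. The alkyne's other carbon, C4, carries a methyl group, and C7-C4 is the triple bond. Two bonds form, C2-C7 and N3-C4. No bond breaks outright: C2-N9 drops to a single bond, and C7-C4, triple in the alkyne, is a double bond in the product. The changed group sits directly on an atom that gains a bond, C7 being one end of the new C2-C7 link. The products are five-membered rings of C2, N9, N3, C4 and C7, with N9 and N3 double-bonded to each other. C2 is now a ring carbon with four single bonds, holding the vinyl group and the ester; C4 holds the methyl group, and C7 the hydroxymethyl or methoxy group.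

Both levels use one set of geometries, optimised at B3LYP-D3(BJ)/def2-SVP; a barrier means, for both members, the height above the separated molecules; two barriers that lie 1.0 kcal/mol or less apart count as too close to call; all barriers here are electronic energies in the gas phase. At B3LYP/def2-SVP, the hydroxymethyl member has a barrier of 24.9 kcal/mol and the methoxy member one of 25.0 kcal/mol, a gap of 0.1 kcal/mol: too close to call. At B3LYP-D3(BJ)/def2-SVP one finds a barrier of 15.6 kcal/mol for the hydroxymethyl member and of 16.7 kcal/mol for the methoxy member, a gap of 1.1 kcal/mol with the hydroxymethyl member as the lower. Going from B3LYP/def2-SVP to B3LYP-D3(BJ)/def2-SVP, the barrier of the hydroxymethyl member moves by -9.3 kcal/mol, that of the methoxy member by -8.3 kcal/mol; the gap between the two, counted as the methoxy member's barrier less the hydroxymethyl member's, changes from +0.1 kcal/mol to +1.1 kcal/mol, by 1.0 kcal/mol. With 407 pairs of 380 reactions of this class counted, the median size of a barrier's move is 7.0 kcal/mol, that of a gap's move 0.7 kcal/mol; 1.7 kcal/mol or less is the move of eight gaps in ten; the order that is called at B3LYP/def2-SVP, in 283 pairs, stands at B3LYP-D3(BJ)/def2-SVP in 221, is turned round in 13 and is too close to call in 49; this pair is among those counted. When a further pair of the class is taken up, the gap at B3LYP-D3(BJ)/def2-SVP is usually found within 1.7 kcal/mol of the gap at B3LYP/def2-SVP; a barrier by itself moves by 7.0 kcal/mol in the median, at least twice as far as a gap (0.7 kcal/mol); these numbers are on the change of level alone, not on how true either level is. Here the gap moves by 1.0 kcal/mol, which is within the allowance of 1.7 kcal/mol; and an order that cannot be called at B3LYP/def2-SVP is called at B3LYP-D3(BJ)/def2-SVP: the lower barrier is the hydroxymethyl member's.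

How often such an estimate holds was counted on some computed cases of the class; for further cases it may hold less often.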